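The reaction as drawn, with its reacting atoms labelled, is `C[CH3:5].[H]/N=[C:7](/C)[N:6](O)O>>[H]/N=[C:7](/C)[CH2:5]C.O[NH:6]O`. In this step a carbon-carbon bond forms, a hydrogen-nitrogen bond forms, a carbon-hydrogen bond breaks and a carbon-nitrogen bond breaks; the steps of its class, steps that start from two molecules, taken from a public data set and computed anew, all share this pattern of bonds between the same elements. For the class it counts which bonds change and which of them share an atom, nothing else in the molecules; no member has more than 10 non-hydrogen atoms.

One molecule is ethane. Its reacting carbon, C5, bears a methyl group and three hydrogens, and one of these hydrogens is the named H5. The other molecule is built around C7, which carries three groups: a methyl group, a doubly bonded nitrogen with one hydrogen on it, and N6. N6 is a nitrogen with two hydroxy groups and no hydrogen of its own, and its third bond runs to C7. Neither molecule carries a formal charge on any atom. Four atoms react: C5 and H5 from ethane, C7 and N6 from the other molecule. In ethane, C5-H5 breaks; in the other molecule, N6-C7 breaks. Between the two molecules, C7-C5 forms and N6-H5 forms. At the saddle point these four atoms form a ring of four atoms. The new C7-C5 bond gives C7 an ethyl group, which it now bears along with its methyl group and the doubly bonded nitrogen. The new N6-H5 bond gives a separate small molecule in which N6 bears the former H5 and the two hydroxy groups.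

The two barriers are taken from the separated molecules; one level serves throughout, B3LYP-D3(BJ)/def2-SVP, for geometries and harmonic frequencies too; free energies are for ideal gases at 1 atm each, 298.15 K; in this class two molecules meet at the saddle point. A Gibbs free energy of activation adds to the electronic barrier the changes in zero-point energy, thermal enthalpy and, times minus the temperature, entropy. In electronic energy the barrier is 84.5 kcal/mol, in free energy 90.9 kcal/mol: this step's correction comes to +6.4 kcal/mol. Two molecules become one unit at the saddle point, so free motion turns into vibration: the entropy term alone comes to +9.9 kcal/mol. Counted over 130 of the class's steps, the correction has a median of +9.7 kcal/mol; the middle four fifths reach from +8.3 kcal/mol to +11.2 kcal/mol; the step told here lies under that range. With 9.7 kcal/mol added, the electronic barrier met the barrier in free energy within 1.5 kcal/mol in at least four of five counted steps; the same serves for a further step of the class. Checked on this step itself: 94.2 kcal/mol from the rule, 90.9 kcal/mol from the calculation, a distance of 3.3 kcal/mol, outside the margin.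

How often such an estimate holds was counted on some computed cases of the class; for further cases it may hold less often.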